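`CO[c:5]1[cH:2][cH:4]o[cH:3]1.FC(F)(F)[CH:7]=[O:6]>>CO[C:5]1=[CH:2][C@@H:4]2O[C@H:3]1[C@H:7](C(F)(F)F)[O:6]2`

`CO[c:5]1[cH:2][cH:4]o[cH:3]1.C[CH:7]=[O:6]>>CO[C:5]1=[CH:2][C@H:4]2O[C@@H:3]1[C@@H:7](C)[O:6]2`

Read from left to right, both reactions drawn here are of one class: each is a hetero-Diels-Alder reaction of a diene with a heterodienophile.

One thing differs between these two reactions: the group on C7, a trifluoromethyl group in the trifluoromethyl member and a methyl group in the methyl member. The diene is the same molecule in both, a furan ring with a methoxy group on C5. Note to self on the ring order: from the ring oxygen, go to C3, C5, C2, C4, then back to the oxygen. The other partner is an aldehyde, with the carbonyl made of C7 and O6 and a hydrogen on C7: trifluoroacetaldehyde in the trifluoromethyl member, acetaldehyde in the methyl member. In both members two bonds form, C3-C7 and C4-O6, and none breaks. C7-O6 drops to a single bond. C3-C5 and C2-C4 drop to single bonds, and C5-C2 rises to a double bond. The changed group stands directly on a reacting atom: C7 is one end of the new bond C3-C7. Each product is a bridged bicycle. The ring oxygen spans C3 and C4, one bridge is C5 and C2, and the other is C7 and O6. The methoxy group stays on C5, now a carbon of the double bond.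

The barriers are told in electronic energy, in the gas phase; for either member a barrier is the height above the separated molecules; the geometries come from B3LYP-D3(BJ)/def2-SVP for both levels; no lower barrier is named where the two lie within 1.0 kcal/mol.

At B3LYP/def2-SVP the barrier is 12.8 kcal/mol for the trifluoromethyl member and 25.6 kcal/mol for the methyl member: the two lie 12.8 kcal/mol apart, and the trifluoromethyl member has the lower barrier.

For the trifluoromethyl member the barrier at B3LYP-D3(BJ)/def2-SVP is 5.8 kcal/mol, for the methyl member it is 19.2 kcal/mol; between the two lies a gap of 13.4 kcal/mol, the trifluoromethyl member being the lower.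

Set against B3LYP/def2-SVP, B3LYP-D3(BJ)/def2-SVP moves the trifluoromethyl member's barrier by -7.0 kcal/mol and the methyl member's by -6.4 kcal/mol; the gap, the methyl member's barrier less the trifluoromethyl member's, goes from +12.8 kcal/mol to +13.4 kcal/mol: a move of 0.6 kcal/mol.

Taking the counted pairs of the class together, 509 pairs of 516 reactions, by size, the median move is 7.2 kcal/mol for a barrier and 0.3 kcal/mol for a gap, and eight gaps of ten move by 0.8 kcal/mol or less; 349 of the pairs have a gap that is called at B3LYP/def2-SVP: at B3LYP-D3(BJ)/def2-SVP the order is kept in 322 of these, turned round in 2 and too close to call in 25; this pair is one of those counted.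

Turning to a further pair of the class, the estimate of the gap at B3LYP-D3(BJ)/def2-SVP is the gap at B3LYP/def2-SVP, to within 0.8 kcal/mol in eight cases of ten; a barrier by itself moves by 7.2 kcal/mol in the median, at least twice as far as a gap (0.3 kcal/mol); the 0.8 kcal/mol comes from the spread of the gaps' moves and holds nothing of the error of either level.

For this pair the gap's move is 0.6 kcal/mol: within the 0.8 kcal/mol of eight in ten; the trifluoromethyl member has the lower barrier at B3LYP/def2-SVP and at B3LYP-D3(BJ)/def2-SVP alike: the order holds.

How often such an estimate holds was counted on some computed cases of the class; for further cases it may hold less often.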